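A: The step is `CC(C)[S@@:2]([CH2:8][CH:4]=[CH2:1])=[O:3]>>CC(C)[S:2][O:3][CH2:1][CH:4]=[CH2:8]`: C1-O3 forms and C8-S2 breaks.

B: Which carbon takes the oxygen, and which one lets go of the sulfur?

A: C1 takes O3. It is the methylene end of the double bond in the reactant. C8 is the methylene carbon on sulfur, and C4 stands between the two, so the three-carbon chain is bonded through C8 on the left side of the arrow and through C1 on the right.

B: What becomes of the double bond?

A: C4-C8 rises to a double bond and C1-C4 drops to a single bond. The chain is turned end for end, and its double bond has moved over by one position.

B: And the sulfur?

A: S2 carries three groups in the reactant: the isopropyl group, C8, and O3 drawn with a double bond. In the product it carries the isopropyl group and O3 alone, and S2-O3 drops to a single bond. The reactant is drawn with a defined configuration at S2; the product has none there.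

B: So how many bonds change in all?

A: One forms, one breaks and three change their order, all in the same step.

B: Is there a ring anywhere?

A: Neither the reactant nor the product holds one as drawn. At the saddle point the reacting atoms S2, O3, C1, C4 and C8 form a ring of five atoms. The isopropyl group stands outside it, on S2, and its bonds stay as they are.

B: How high does the calculation put that saddle point above the reactant?

A: Each number in a solvent rests on single points at the gas-phase geometries, in electronic energy at B3LYP-D3(BJ)/def2-SVP, and is set against the gas phase; the barrier is counted from the minimum at the reactant end of the path; up to 0.5 kcal/mol counts as about the same.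

B: The calculation finds a barrier of 13.0 kcal/mol in the gas phase.

A: With the conductor-like model, acetonitrile raises the barrier by 3.0 kcal/mol; toluene raises it by 1.6 kcal/mol.

B: C8 ends up as the methylene end of the double bond in the product.

A: With SMD, acetonitrile raises the barrier by 2.1 kcal/mol; toluene raises it by 0.8 kcal/mol.

B: The two continuum models part most for acetonitrile: SMD gives a barrier 0.9 kcal/mol lower than the conductor-like model.

A: O3 stays bonded to S2 in the product and takes C1 as its second neighbour.

B: Charges are IAO charges.

A: The labelled atoms as drawn are the sulfur S2, its oxygen O3 and the three chain carbons C1, C4 and C8; at them C1-O3 forms, C8-S2 breaks, C4-C8 rises to a double bond, and C1-C4 and S2-O3 each drop to a single bond.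

B: At the transition state the labelled atoms bear 0.70 e less charge, signs aside, than at the reactant end of the path.

A: In every 100 steps computed alike whose labelled atoms bear over 0.10 e less charge, signs aside, at the transition state, acetonitrile in the conductor-like model lowers the barrier in 31, raises it in 32 and leaves it about the same in 37: this step belongs to the 32 with the higher barrier; in SMD acetonitrile raises this step's barrier. B3LYP-D3(BJ)/def2-SVP puts this step's gas-phase barrier too low: on the same geometries ωB97M-V/def2-TZVP gives 25.7 kcal/mol.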